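Which bonds have to be made and broken? Read them off the reaction as drawn: `C[C:4]#[N+:9][C-:2](c1ccccc1)[CH:3]=[CH2:8]>>C[C:4]1=[N:9][C:2](c2ccccc2)=[CH:3][CH2:8]1`. As drawn, from left to right, this step is a 1,5-electrocyclisation of a C-vinyl nitrile ylide.

On the left you have one open-chain molecule, and its five chain atoms run C4, N9, C2, C3, C8. It carries two formal charges: plus on N9, minus on C2. C4 and N9 share a triple bond, and C3 and C8 share a double bond. On the right you have one neutral molecule, with a five-membered ring made of those same five atoms. What is new on the product side? One bond: C4-C8 forms, joining the two ends of the chain and closing the ring. Which bond is gone? None disappears entirely from between its two atoms; what you see instead are changes of bond order. C3-C8 drops to a single bond, C2-C3 rises to a double bond, and C4-N9 goes from triple to double. And the two charges? You find neither of them on the right. What sits at the atoms that meet? C4 bears a methyl group, and C8 is a methylene end. The phenyl group stands on C2.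

Throughout this class one molecule becomes another; the geometries, the harmonic frequencies and the energies all come from one level, B3LYP-D3(BJ)/def2-SVP in the gas phase; a reaction energy here is the product side's energy less the reactant side's, taken between the reactant and the product, each at its lowest located minimum. The correction of this step is +1.9 kcal/mol: its reaction energy is -43.0 kcal/mol in electronic energy and -41.1 kcal/mol with zero-point energy. Zero-point energy is what vibrations hold even at absolute zero; as many molecules leave as entered, and what changes is how stiff the vibrations are. For the 14,077 computed steps of whatever class in which one molecule becomes another, the largest with 26 non-hydrogen atoms, the median of the corrections is 0.0 kcal/mol and four in five fall between -0.9 kcal/mol and +1.8 kcal/mol; where no class is known, nothing is added to the electronic reaction energy; keep a margin of 1.8 kcal/mol. In this one class 99 steps are counted: median correction +1.9 kcal/mol, four fifths of them between +1.6 kcal/mol and +2.1 kcal/mol; this step's own correction lies inside that range. With the class known, add 1.9 kcal/mol to a further step's electronic reaction energy to get the one with zero-point energy, with a margin of 0.3 kcal/mol (how far that range reaches from its median); what the margin covers is the correction's spread, not the error of a reaction energy. On this step the coarser rule adds nothing: -43.0 kcal/mol against -41.1 kcal/mol computed, 1.9 kcal/mol apart, outside the coarser rule's margin of 1.8 kcal/mol. With the class's median, -43.0 kcal/mol plus 1.9 kcal/mol, the estimate for this step, -41.1 kcal/mol, meets the computed value to the tenth; the nearer estimate is the class's. This step's electronic reaction energy is better taken from ωB97M-V/def2-TZVP, which on the same geometries gives -52.1 kcal/mol.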